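In `C[c:1]1o[c:8](C)[cH:4][cH:2]1.c1cc(C[CH:3]=[O:7])co1>>C[C@:1]12O[C@:8](C)([CH:4]=[CH:2]1)[O:7][C@H:3]2Cc1ccoc1` two bonds have to be made, C1-C3 and C8-O7. C1 and C8 are the two ring carbons of `C[c:1]1[cH:2][cH:4][c:8](C)o1` that carry the methyl groups, and both are bonded to the ring oxygen. C3 and O7 are the carbon and the oxygen of the aldehyde group. No bond breaks as drawn. C3-O7 drops to a single bond, C1-C2 and C4-C8 each drop to a single bond, and C2-C4 rises to a double bond. The ring oxygen stays bonded to C1 and C8 and ends as a bridge in `C[C@]12C=C[C@](C)(O1)[C@H](Cc1ccoc1)O2`. What ring do the reacting atoms make? At the transition state of every member they form a ring of six atoms, and the partner `Cc1ccc(C)o1` is common to all seven.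

What changes from member to member? The aldehyde partner alone. C3 carries one hydrogen and one methylene carbon in every member, and the varied group sits on that methylene carbon, two bonds out from C3 and outside the ring of reacting atoms. Three members put a five-membered ring there, joined through a ring carbon: the 3-furyl member `O=CCc1ccoc1`, the 2-furyl member `O=CCc1ccco1` and the oxazol-2-yl member `O=CCc1ncco1`. In the 2-furyl member the ring carbon bound to the methylene is a neighbour of the ring oxygen. In the oxazol-2-yl member it lies between the ring oxygen and the ring nitrogen, and in the 3-furyl member its ring neighbours are both carbons. Two further members put an open chain there, again through carbon: the difluoromethyl member `O=CCC(F)F`, with two fluorines on that carbon, and the methoxymethyl member `COCCC=O`, with a methoxy oxygen on it. In the remaining two the methylene carbon holds a different element: oxygen in the methoxycarbonyloxy member `COC(=O)OCC=O` and fluorine in the fluoro member `O=CCF`.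

How high is the climb to the transition state? Unless something else is named, barriers are counted from the separated molecules and given in electronic energy, in the gas phase, at ωB97M-V/def2-TZVP//B3LYP-D3(BJ)/def2-SVP. The members are compared by their exo transition states, and the endo ones are left out. The highest barrier in electronic energy above the separated molecules at ωB97M-V/def2-TZVP//B3LYP-D3(BJ)/def2-SVP in the gas phase in the series is 23.8 kcal/mol, for the methoxymethyl member. Setting the 3-furyl group beside the methoxycarbonyloxy group, the barrier in electronic energy above the separated molecules at ωB97M-V/def2-TZVP//B3LYP-D3(BJ)/def2-SVP in the gas phase for the 3-furyl member, 22.2 kcal/mol, is higher than that for the methoxycarbonyloxy member, 20.1 kcal/mol. The 2-furyl group goes beside the difluoromethyl group: the barrier in electronic energy above the separated molecules at ωB97M-V/def2-TZVP//B3LYP-D3(BJ)/def2-SVP in the gas phase for the difluoromethyl member, 19.5 kcal/mol, is lower than that for the 2-furyl member, 21.3 kcal/mol. Beside the fluoro group stands the oxazol-2-yl group: the barrier in electronic energy above the separated molecules at ωB97M-V/def2-TZVP//B3LYP-D3(BJ)/def2-SVP in the gas phase for the fluoro member, 18.7 kcal/mol, is lower than that for the oxazol-2-yl member, 20.7 kcal/mol. The spread comes to a range of 5.1 kcal/mol between the lowest and the highest value of the barrier in electronic energy above the separated molecules at ωB97M-V/def2-TZVP//B3LYP-D3(BJ)/def2-SVP in the gas phase in the series.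

Next comes the transition state itself, and the question of whether its structure shifts from member to member. Charges are IAO charges and bond orders are Wiberg bond orders in the IAO basis, at B3LYP-D3(BJ)/def2-SVP. The transition state is central in all seven members. Which of the two new bonds has come further? C1-C3 stands at 65% of its change in bond order at the transition state of the 3-furyl member, and C8-O7 stands at 38% of its change in bond order. C1-C3 stands at 62% of its change in bond order at the transition state of the methoxymethyl member, and C8-O7 stands at 38% of its change in bond order. C1-C3 stands at 62% of its change in bond order at the transition state of the fluoro member, and C8-O7 stands at 37% of its change in bond order. At the transition state of the methoxycarbonyloxy member, C8-O7 is less advanced than C1-C3.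

What do the charges on the reacting atoms look like across the members? The aldehyde carbon shows 0.13 e on C3 at the transition state of the 3-furyl member, 0.11 e on C3 at the transition state of the fluoro member and 0.12 e on C3 at the transition state of the methoxycarbonyloxy member. Its oxygen has -0.53 e on O7 at the transition state of the 3-furyl member and -0.51 e on O7 at the transition state of the oxazol-2-yl member. On the other side of the new carbon-carbon bond stand 0.18 e on C1 at the transition state of the methoxymethyl member and 0.17 e on C1 at the transition state of the fluoro member.

Now the reaction energies, group by group as drawn. The members with a ring on the methylene carbon come to a reaction energy of -1.3 kcal/mol in electronic energy between the separate, relaxed molecules of the two sides at ωB97M-V/def2-TZVP//B3LYP-D3(BJ)/def2-SVP in the gas phase for the 3-furyl member, a reaction energy of -3.2 kcal/mol in electronic energy between the separate, relaxed molecules of the two sides at ωB97M-V/def2-TZVP//B3LYP-D3(BJ)/def2-SVP in the gas phase for the 2-furyl member and a reaction energy of -3.9 kcal/mol in electronic energy between the separate, relaxed molecules of the two sides at ωB97M-V/def2-TZVP//B3LYP-D3(BJ)/def2-SVP in the gas phase for the oxazol-2-yl member. The two open chains come to a reaction energy of -4.4 kcal/mol in electronic energy between the separate, relaxed molecules of the two sides at ωB97M-V/def2-TZVP//B3LYP-D3(BJ)/def2-SVP in the gas phase for the difluoromethyl member and a reaction energy of -2.0 kcal/mol in electronic energy between the separate, relaxed molecules of the two sides at ωB97M-V/def2-TZVP//B3LYP-D3(BJ)/def2-SVP in the gas phase for the methoxymethyl member. The groups joined through oxygen and through fluorine come to a reaction energy of -3.8 kcal/mol in electronic energy between the separate, relaxed molecules of the two sides at ωB97M-V/def2-TZVP//B3LYP-D3(BJ)/def2-SVP in the gas phase for the methoxycarbonyloxy member and a reaction energy of -4.9 kcal/mol in electronic energy between the separate, relaxed molecules of the two sides at ωB97M-V/def2-TZVP//B3LYP-D3(BJ)/def2-SVP in the gas phase for the fluoro member.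

Does the reaction energy go along with the barrier here?

Among the seven members, in every pair that differs in both, the lower barrier in electronic energy above the separated molecules at ωB97M-V/def2-TZVP//B3LYP-D3(BJ)/def2-SVP in the gas phase goes with the lower reaction energy between the separate, relaxed molecules of the two sides; in four further pairs the barrier differs though the reaction energy does not.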